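Which groups sit on the reacting atoms? In the ketene `O=[C:4]=[C:6](F)F`, C6 carries two fluorines and C4 carries the doubly bonded oxygen. In the alkyne `Cl[C:9]#[CH:7]`, C9 carries a chlorine and C7 a hydrogen, and a triple bond joins the two carbons.

What stands on the product side? It is the single molecule `O=[C:4]1[C:6](F)(F)[CH:7]=[C:9]1Cl`. The step drawn here, read from left to right, is a [2+2] cycloaddition of a ketene with an alkyne to a cyclobutenone.

Which bonds are new? C6-C7 forms and C4-C9 forms, each linking a carbon of the ketene to a carbon of the alkyne. The product's ring has four members, all of them carbon.

Which bonds are gone? None breaks as drawn. C6-C4, double in the ketene, is a single bond in the product, and C9-C7, triple in the alkyne, is a double bond there.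

What flanks the carbonyl carbon in the product? On one side of C4 stands C6 with its two fluorines, on the other C9 with its chlorine; C7, with its hydrogen, lies between C6 and C9.

Electronic energies in the gas phase are used throughout; the two levels differ in how the energy is computed, not in the structures: the geometries are those of B3LYP-D3(BJ)/def2-SVP; by reaction energy is meant the difference between the separate, relaxed molecules of the two sides.

At B3LYP-D3(BJ)/def2-SVP this step's reaction energy is -77.6 kcal/mol; at B3LYP-D3(BJ)/def2-TZVP it is -72.7 kcal/mol: the reaction energy shifts by +4.9 kcal/mol.

In this class, with 76 steps counted, the shift has its median at +7.1 kcal/mol; +5.9 kcal/mol to +8.0 kcal/mol holds eight of ten; this step, one of those counted, lies under that span.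

With a further step of this class in hand, the estimate of the reaction energy at B3LYP-D3(BJ)/def2-TZVP is the value at B3LYP-D3(BJ)/def2-SVP plus 7.1 kcal/mol, allowing 1.2 kcal/mol (how far that span reaches from its median); it is the shift's spread that the margin measures: how near either level comes to the true value is another matter.

For this step the rule yields -77.6 kcal/mol plus 7.1 kcal/mol, that is -70.5 kcal/mol; the value computed at B3LYP-D3(BJ)/def2-TZVP is -72.7 kcal/mol; the two values lie 2.2 kcal/mol apart, outside the margin.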